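`C[C:3](=[O:4])[N-:7][N+:8]#[C:9]c1ccc(Br)cc1`

A methyl group and a carbonyl oxygen sit on C3, a para-bromophenyl group sits on C9, and between these two carbons stand two bonded nitrogens, N7 and N8. The reaction as drawn is `C[C:3](=[O:4])[N-:7][N+:8]#[C:9]c1ccc(Br)cc1>>C[c:3]1[o:4][c:9](-c2ccc(Br)cc2)[n:8][n:7]1`. As drawn, from left to right, this step is a ring closure of an N-acyl nitrile imine to a 1,3,4-oxadiazole. The reactant `C[C:3](=[O:4])[N-:7][N+:8]#[C:9]c1ccc(Br)cc1` is neutral overall and carries two formal charges on neighbouring atoms. N7 bears the negative charge and is bonded to C3 and N8. N8 bears the positive charge and is triple-bonded to C9. C3 holds a double bond to O4 and single bonds to N7 and the methyl carbon. O4, C3, N7, N8 and C9 form an open chain of five atoms, with O4 and C9 at its two ends. The one new bond joins those ends: C9-O4 forms. C3-O4 drops to a single bond. N7-C3 rises to a double bond. C9-N8, triple as drawn, drops to a double bond. The drawn structures show no bond breaking: the nitrogen-nitrogen bond stays in place as a single bond, and each substituent stays on its carbon. The product `C[c:3]1[n:7][n:8][c:9](-c2ccc(Br)cc2)[o:4]1` is a five-membered ring of one oxygen, two adjacent nitrogens and two carbons, and both formal charges are gone. In it, O4 bears C3 and C9 as its two neighbours, C3 carries the methyl group, and C9 carries the para-bromophenyl group. Counted from the reactant at its lowest located minimum: electronic energies, gas phase, geometries from B3LYP-D3(BJ)/def2-SVP throughout. This step's barrier is 5.9 kcal/mol at B3LYP-D3(BJ)/def2-SVP and 5.7 kcal/mol at B3LYP-D3(BJ)/def2-TZVP: it moves by -0.2 kcal/mol. Over 97 steps of the class, computed alike, that change has a median of -0.2 kcal/mol; its middle eight tenths run from -0.9 kcal/mol to -0.1 kcal/mol: this step lies inside that span. The class's median move, -0.2 kcal/mol, is small: what counts on a next step of this class computed alike is the allowance: the barrier at B3LYP-D3(BJ)/def2-SVP with the median added came within 0.7 kcal/mol of the barrier at B3LYP-D3(BJ)/def2-TZVP in eight of ten or more of these steps. For this step too the sum came within the allowance: 5.7 kcal/mol, 0.0 kcal/mol from its barrier at B3LYP-D3(BJ)/def2-TZVP; with nothing added the two barriers lie 0.2 kcal/mol apart; this step is one of the 97 steps counted.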